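`C[C:2]#[N+:8][C-:10](c1c(F)c(F)c(F)c(F)c1F)[CH:4]=[C:6](C)[CH3:1]>>C/[CH:2]=[N:8]/[C:10](c1c(F)c(F)c(F)c(F)c1F)=[CH:4]\[C:6](C)=[CH2:1]`

`C[C:2]#[N+:8][C-:10](c1cc(F)cc(F)c1)[CH:4]=[C:6](C)[CH3:1]>>C/[CH:2]=[N:8]/[C:10](c1cc(F)cc(F)c1)=[CH:4]\[C:6](C)=[CH2:1]`

Each of the two reactions drawn here, read from left to right, is a [1,6] shift of hydrogen from a methyl group, cis to the dipole on the far carbon of the vinyl group, to the nitrile carbon of a C-vinyl nitrile ylide, giving a 2-azatriene.

The two structures differ at one position: the aryl group on C10 is pentafluorophenyl in the pentafluorophenyl member and 3,5-difluorophenyl in the 3,5-difluorophenyl member. The pentafluorophenyl ring carries fluorine on all five carbons beyond the one joined to C10, and the 3,5-difluorophenyl ring carries fluorine on its two meta carbons and hydrogen on its two ortho carbons and its para carbon. The rest of the drawing is common to both members. Each reactant is a nitrile ylide: C2 carries a methyl group and is bonded to N8, which bears the formal positive charge, and N8 is bonded to C10, which bears the formal negative charge. C10 also carries the vinyl unit of C4 and C6, and C6 holds two methyl groups, one of them the C1 methyl group with H1 on it. In the same step, H1-C1 breaks and H1-C2 forms. C1-C6 rises to a double bond, C6-C4 drops to a single bond, C4-C10 rises to a double bond and C2-N8 drops from a triple to a double bond. The aryl group stands on C10, an atom that neither forms nor breaks a bond to hydrogen; N8 separates C10 from C2, and C4 and C6 separate it from C1. Each product is neutral, with a methylene end at C1 and the chain C1, C6, C4, C10, N8, C2, and C2 carries the former H1 and its methyl group.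

The geometries come from B3LYP-D3(BJ)/def2-SVP for both kinds of energy, the harmonic frequencies from the same level; the two barriers have the same kind of zero: the reactant at its lowest located minimum; two barriers that lie 1.0 kcal/mol or less apart count as too close to call; the level B3LYP-D3(BJ)/def2-SVP and the gas phase apply to every barrier here; the free energies are for 298.15 K, each molecule taken as an ideal gas at 1 atm.

The pentafluorophenyl member comes to a barrier of 12.2 kcal/mol in electronic energy, the 3,5-difluorophenyl member to one of 10.9 kcal/mol: the two lie 1.3 kcal/mol apart, and the 3,5-difluorophenyl member has the lower barrier.

In free energy the calculation gives 11.0 kcal/mol for the pentafluorophenyl member and 9.9 kcal/mol for the 3,5-difluorophenyl member; the gap is 1.1 kcal/mol, and the lower barrier is the 3,5-difluorophenyl member's.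

Between electronic energy and free energy the two barriers move by -1.2 kcal/mol (the pentafluorophenyl member) and -1.0 kcal/mol (the 3,5-difluorophenyl member); the gap between the two, counted as the 3,5-difluorophenyl member's barrier less the pentafluorophenyl member's, changes from -1.3 kcal/mol to -1.1 kcal/mol, by 0.2 kcal/mol.

Taking the counted pairs of the class together, 123 pairs of 113 reactions, the median size of a barrier's move is 0.7 kcal/mol, that of a gap's move 0.3 kcal/mol; 0.8 kcal/mol or less is the move of eight gaps in ten; 40 of the pairs have a gap that is called in electronic energy: in free energy the order is kept in 30 of these, turned round in none and too close to call in 10; this pair is one of those counted.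

Should a further pair of this class come up, the gap in free energy is estimated as the gap in electronic energy, plus or minus 0.8 kcal/mol in eight cases of ten; a barrier by itself moves by 0.7 kcal/mol in the median, at least twice as far as a gap (0.3 kcal/mol); what is counted is what the change of the kind of energy does to a pair's gap, not the error of the harmonic treatment.

This pair's own move of the gap, 0.2 kcal/mol, lies within the 0.8 kcal/mol that covers eight cases of ten; the 3,5-difluorophenyl member has the lower barrier in electronic energy and in free energy alike: the order holds.

How often such an estimate holds was counted on some computed cases of the class; for further cases it may hold less often.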